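Start with what the drawing settles: `[CH2:2]=[S+:8][O-:9].C/[CH:3]=[CH:4]\c1cccc([N+](=O)[O-])c1>>C[C@H:3]1[CH2:2][S:8][O:9][C@H:4]1c1cccc([N+](=O)[O-])c1`. C3 carries a methyl group. C4 carries a phenyl ring with a nitro group in the meta position, and the two groups stand cis on the alkene. C2 is the unsubstituted methylene end of `[CH2:2]=[S+:8][O-:9]`, bonded to S8, and S8 bears O9. As drawn, from left to right, this step is a 1,3-dipolar cycloaddition of a sulfine (a thiocarbonyl oxide) to an alkene.

What must change? C2-C3 forms and O9-C4 forms. C2-S8 drops to a single bond, and C3-C4 drops to a single bond. The product holds a ring of five atoms: C2, C3, C4, O9 and S8. The transition state is endo, with the methyl group as the reference.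

What should a reader expect of the barrier from this alone? The forecaster pictured both new bonds forming in one transition state. The forecaster reasoned that the meta nitro group would lower the frontier orbitals of the alkene. It reasoned that the cis methyl group would raise the barrier somewhat.

And where should the step end? The forecaster reasoned that a carbon-carbon pi bond and a weak carbon-sulfur pi bond would be traded for a carbon-carbon and a carbon-oxygen single bond. It reasoned that the sulfine would be a reactive dipole, and the step should be exothermic.

Which barrier is meant, though? What follows is electronic energy at ωB97M-V/def2-TZVP on geometries from B3LYP-D3(BJ)/def2-SVP in the gas phase wherever nothing else is named, with each barrier counted from the separated molecules.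

How high is the saddle point? The calculation arrives at a 19.3 kcal/mol barrier in electronic energy above the separated molecules at ωB97M-V/def2-TZVP//B3LYP-D3(BJ)/def2-SVP in the gas phase. The blind forecast of 14.0 kcal/mol for the barrier in electronic energy above the separated molecules at ωB97M-V/def2-TZVP//B3LYP-D3(BJ)/def2-SVP in the gas phase lies 5.3 kcal/mol under the calculated value.

Does that figure stay put when only the method changes, on the same geometries? On the geometries optimised at B3LYP-D3(BJ)/def2-SVP, the saddle point's and those of the minima on both sides, the barrier in electronic energy above the separated molecules in the gas phase comes to 7.5 kcal/mol at B3LYP-D3(BJ)/def2-SVP, 17.4 kcal/mol at B3LYP/6-31G(d), 8.0 kcal/mol at B3LYP-D3(BJ)/6-31G(d), 13.9 kcal/mol at ωB97X-D/def2-SVP and 19.3 kcal/mol at ωB97M-V/def2-TZVP.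

What does each departure from the geometries' own level amount to? Take the comparisons one by one: in electronic energy in the gas phase, the change from B3LYP-D3(BJ)/def2-SVP to B3LYP/6-31G(d)//B3LYP-D3(BJ)/def2-SVP raises the barrier, counted from the separated molecules, by 9.8 kcal/mol. For the next pair, in electronic energy in the gas phase, the change from B3LYP-D3(BJ)/def2-SVP to ωB97X-D/def2-SVP//B3LYP-D3(BJ)/def2-SVP raises the barrier, counted from the separated molecules, by 6.4 kcal/mol. For the last pair, in electronic energy in the gas phase, the change from B3LYP-D3(BJ)/def2-SVP to B3LYP-D3(BJ)/6-31G(d)//B3LYP-D3(BJ)/def2-SVP moves the barrier, counted from the separated molecules, by 0.5 kcal/mol, which counts as about the same.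

Where does the step lead, once the saddle point is passed? The path ends at a -29.8 kcal/mol reaction energy in electronic energy between the minima at the two ends of the path at ωB97M-V/def2-TZVP//B3LYP-D3(BJ)/def2-SVP in the gas phase. The calculation also holds a -35.3 kcal/mol reaction energy in electronic energy between the minima at the two ends of the path at B3LYP-D3(BJ)/def2-SVP in the gas phase. The separated molecules show a -36.4 kcal/mol reaction energy in electronic energy between the separate, relaxed molecules of the two sides at ωB97M-V/def2-TZVP//B3LYP-D3(BJ)/def2-SVP in the gas phase. The blind forecast of -31.0 kcal/mol for the reaction energy in electronic energy between the separate, relaxed molecules of the two sides at ωB97M-V/def2-TZVP//B3LYP-D3(BJ)/def2-SVP in the gas phase lies 5.4 kcal/mol over the calculated value.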